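What sits on the reacting atoms? In `[CH:5]#[N+:8][NH-:9]` the carbon end C5 bears one hydrogen and is joined to N8, which is joined in turn to N9. N9 also bears one hydrogen, N8 carries the positive formal charge and N9 the negative one. In `[CH:4]#[C:2]Cc1ccccc1F` the triple bond joins C4, which bears a hydrogen, to C2, which bears a methylene group leading to a fluorophenyl ring. What has to happen to them? As drawn, the step is `[CH:5]#[N+:8][NH-:9].Fc1ccccc1C[C:2]#[CH:4]>>Fc1ccccc1C[c:2]1[nH:9][n:8][cH:5][cH:4]1`. Two bonds form: C5-C4 and N9-C2. The product holds a ring of five atoms, with the methylene group on C2 and the hydrogen still on N9. As drawn, from left to right, this step is a 1,3-dipolar cycloaddition of a nitrile imine to an alkyne.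

What would one expect from the structures alone? The forecaster judged that the benzyl group should play only a minor role, and the alkyne should behave like an ordinary monosubstituted alkyne. The nitrile imine was thought to be a very reactive dipole. The transition state should be early, and bending the linear dipole should be the main cost. Two pi bonds should be traded for two sigma bonds, the product should gain the stabilisation of its finished ring, and the reaction energy should be strongly negative.

How high is the barrier, and which barrier is meant? Energies are given in electronic energy at ωB97M-V/def2-TZVP//B3LYP-D3(BJ)/def2-SVP in the gas phase and a barrier is counted from the complex of the two partners, unless something else is named. The calculation finds a barrier that comes to 12.3 kcal/mol above the complex of the two partners, in electronic energy at ωB97M-V/def2-TZVP//B3LYP-D3(BJ)/def2-SVP in the gas phase. The blind forecast of 12.0 kcal/mol for the barrier in electronic energy above the complex of the two partners at ωB97M-V/def2-TZVP//B3LYP-D3(BJ)/def2-SVP in the gas phase proved 0.3 kcal/mol too low, which counts as a hit.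

That figure is a bare electronic energy, so what do the other kinds of energy say? With zero-point energy the saddle point stands at a barrier that comes to 12.7 kcal/mol above the complex of the two partners, in electronic energy with zero-point energy at ωB97M-V/def2-TZVP//B3LYP-D3(BJ)/def2-SVP in the gas phase. Enthalpy brings a barrier that comes to 11.6 kcal/mol above the complex of the two partners, in enthalpy at ωB97M-V/def2-TZVP//B3LYP-D3(BJ)/def2-SVP in the gas phase.

The next quantity is the reversible work of carrying the system from its minimum to the saddle point at fixed temperature and pressure. With every mode harmonic, the computed value is a barrier that comes to 16.4 kcal/mol above the complex of the two partners, in free energy (harmonic, 1 atm) at ωB97M-V/def2-TZVP//B3LYP-D3(BJ)/def2-SVP in the gas phase. Treating the low modes after Grimme brings a barrier that comes to 14.8 kcal/mol above the complex of the two partners, in free energy (low modes after Grimme, 1 atm) at ωB97M-V/def2-TZVP//B3LYP-D3(BJ)/def2-SVP in the gas phase. What of the standard state? The harmonic treatment now has a barrier that comes to 16.4 kcal/mol above the complex of the two partners, in free energy (harmonic, 1 M) at ωB97M-V/def2-TZVP//B3LYP-D3(BJ)/def2-SVP in the gas phase. The treatment after Grimme has a barrier that comes to 14.8 kcal/mol above the complex of the two partners, in free energy (low modes after Grimme, 1 M) at ωB97M-V/def2-TZVP//B3LYP-D3(BJ)/def2-SVP in the gas phase.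

Does the number depend on the method, with the geometries kept? The barrier in electronic energy above the complex of the two partners in the gas phase, always with the saddle point and the minima on both sides as optimised at B3LYP-D3(BJ)/def2-SVP, comes to 10.5 kcal/mol at B3LYP-D3(BJ)/def2-SVP, 11.4 kcal/mol at B3LYP-D3(BJ)/def2-TZVP, 13.0 kcal/mol at ωB97X-D/6-311+G(d,p) and 12.3 kcal/mol at ωB97M-V/def2-TZVP. In electronic energy in the gas phase, the change from B3LYP-D3(BJ)/def2-SVP to B3LYP-D3(BJ)/def2-TZVP//B3LYP-D3(BJ)/def2-SVP moves the barrier, counted from the complex of the two partners, by 0.9 kcal/mol: the two values count as about the same. In electronic energy in the gas phase, the change from B3LYP-D3(BJ)/def2-SVP to ωB97X-D/6-311+G(d,p)//B3LYP-D3(BJ)/def2-SVP raises the barrier, counted from the complex of the two partners, by 2.5 kcal/mol.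

What does a surrounding medium do? The barrier, counted from the complex of the two partners, rises by 1.4 kcal/mol on the way from the gas phase into a conductor-like polarizable continuum model of acetonitrile, at B3LYP-D3(BJ)/def2-SVP, in electronic energy. The barrier, counted from the complex of the two partners, rises by 1.2 kcal/mol on the way from the gas phase into the SMD (solvation model based on density) continuum model of acetonitrile, at B3LYP-D3(BJ)/def2-SVP, in electronic energy. Then comes the other solvent. The barrier, counted from the complex of the two partners, moves by 0.8 kcal/mol on the way from the gas phase into a conductor-like polarizable continuum model of toluene, at B3LYP-D3(BJ)/def2-SVP, in electronic energy: the two values count as about the same. Its second model completes the set: the barrier, counted from the complex of the two partners, moves by 0.3 kcal/mol on the way from the gas phase into the SMD (solvation model based on density) continuum model of toluene, at B3LYP-D3(BJ)/def2-SVP, in electronic energy: the two values count as about the same.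

Where does the step lead? The step shows a reaction energy of -104.8 kcal/mol between the minima at the two ends of the path, in electronic energy at B3LYP-D3(BJ)/def2-SVP in the gas phase. The path closes on a reaction energy of -107.2 kcal/mol between the minima at the two ends of the path, in electronic energy at ωB97M-V/def2-TZVP//B3LYP-D3(BJ)/def2-SVP in the gas phase. The blind forecast of -78.0 kcal/mol for the reaction energy in electronic energy between the minima at the two ends of the path at ωB97M-V/def2-TZVP//B3LYP-D3(BJ)/def2-SVP in the gas phase proved 29.2 kcal/mol too high.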